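`[CH:6]#[N+:8][CH2-:9].C[C:3](C1CCCC1)=[CH2:2]`

We have two bonds to make, C6-C3 and C9-C2, and none to break outright, in `[CH:6]#[N+:8][CH2-:9].C[C:3](C1CCCC1)=[CH2:2]>>C[C@@:3]1(C2CCCC2)[CH:6]=[N:8][CH2:9][CH2:2]1`. On the left of the plus sign, N8 carries a formal positive charge and C9 a formal negative one, and C6 stands at the other end of that three-atom chain. In the partner, C2 is the terminal methylene carbon, while C3 bears a methyl group and a cyclopentyl group. We draw C6 onto C3 and C9 onto C2, and C3-C2 drops to a single bond while C6-N8 drops from a triple to a double bond. The drawing now holds a new five-membered ring of C3, C6, N8, C9 and C2. The step drawn here, read from left to right, is a 1,3-dipolar cycloaddition of a nitrile ylide to an alkene.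

The saddle point and the minima on both sides are optimised at B3LYP-D3(BJ)/def2-SVP in gas phase, and every other level is a single point on those geometries. How high is the barrier to this ring, and how far does that number differ from one level to the next? What does the dispersion term alone do to it? For our board, unless the sentence names something else, read every energy as electronic energy at B3LYP-D3(BJ)/def2-SVP in the gas phase and every barrier as measured from the separated molecules.

We take the shifts in turn, and the dispersion term comes up straight away: at B3LYP-D3(BJ)/def2-SVP, in electronic energy, the D3(BJ) dispersion term lowers the barrier, counted from the separated molecules, by 7.6 kcal/mol. Our next single point brings a new functional and a new basis set, and set against B3LYP-D3(BJ)/def2-SVP, M06-2X/6-31G(d)//B3LYP-D3(BJ)/def2-SVP moves the barrier, counted from the separated molecules, by 0.3 kcal/mol: the two values count as about the same; both barriers are in electronic energy in the gas phase. We keep that functional and change the basis set, and set against B3LYP-D3(BJ)/def2-SVP, M06-2X/6-311+G(d,p)//B3LYP-D3(BJ)/def2-SVP raises the barrier, counted from the separated molecules, by 1.7 kcal/mol; both barriers are in electronic energy in the gas phase. One more functional with one more basis set closes the series, and set against B3LYP-D3(BJ)/def2-SVP, PBE0-D3(BJ)/def2-TZVP//B3LYP-D3(BJ)/def2-SVP moves the barrier, counted from the separated molecules, by 0.6 kcal/mol: the two values count as about the same; both barriers are in electronic energy in the gas phase.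

Now we write the barriers themselves in the same order. Our starting value is a barrier of 6.8 kcal/mol at B3LYP-D3(BJ)/def2-SVP in the gas phase, in electronic energy, above the separated molecules. Taking the dispersion term away leaves a barrier of 14.4 kcal/mol at B3LYP/def2-SVP//B3LYP-D3(BJ)/def2-SVP in the gas phase, in electronic energy, above the separated molecules. The next entry on the board is a barrier of 7.1 kcal/mol at M06-2X/6-31G(d)//B3LYP-D3(BJ)/def2-SVP in the gas phase, in electronic energy, above the separated molecules. Beside it we write a barrier of 8.5 kcal/mol at M06-2X/6-311+G(d,p)//B3LYP-D3(BJ)/def2-SVP in the gas phase, in electronic energy, above the separated molecules. The series closes on a barrier of 7.4 kcal/mol at PBE0-D3(BJ)/def2-TZVP//B3LYP-D3(BJ)/def2-SVP in the gas phase, in electronic energy, above the separated molecules.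

What about the whole step, from the two molecules on the left to the ring on the right? We go through the levels once again, in the same order. Our starting value here is a -68.6 kcal/mol reaction energy at B3LYP-D3(BJ)/def2-SVP in the gas phase, in electronic energy, between the separate, relaxed molecules of the two sides. Taking the dispersion term away leaves a -60.9 kcal/mol reaction energy at B3LYP/def2-SVP//B3LYP-D3(BJ)/def2-SVP in the gas phase, in electronic energy, between the separate, relaxed molecules of the two sides. The next entry is a -79.0 kcal/mol reaction energy at M06-2X/6-31G(d)//B3LYP-D3(BJ)/def2-SVP in the gas phase, in electronic energy, between the separate, relaxed molecules of the two sides. Beside it we write a -74.3 kcal/mol reaction energy at M06-2X/6-311+G(d,p)//B3LYP-D3(BJ)/def2-SVP in the gas phase, in electronic energy, between the separate, relaxed molecules of the two sides. The column ends with a -75.4 kcal/mol reaction energy at PBE0-D3(BJ)/def2-TZVP//B3LYP-D3(BJ)/def2-SVP in the gas phase, in electronic energy, between the separate, relaxed molecules of the two sides.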